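I begin with what the forecaster had in hand. It saw the structures, the bonds that change, the level, the medium and what was asked. It saw no number of the calculation: no energy, no length, no bond order. So I start from the same drawing, and I read it slowly.

Here is the step as drawn: `[Cl:2][C:6][Cl:3].CC(=O)OCC(C)(C)[C:8]#[CH:4]>>CC(=O)OCC(C)(C)[C:8]1=[CH:4][C@@:6]1([Cl:2])[Cl:3]`.

The step drawn here, read from left to right, is an addition of a singlet carbene to an alkyne (a cyclopropene forms).

Partner A is `[Cl:2][C:6][Cl:3]`, which bears Cl2, Cl3 and C6, and partner B is `[CH:4]#[C:8]C(C)(C)COC(C)=O`, which bears C4 and C8.

I go through the labels one at a time. C6 is the divalent carbon, and it carries Cl2 and Cl3. C4 is the terminal alkyne carbon, and it bears a hydrogen. C8 is the inner alkyne carbon. C8 is joined to a quaternary carbon with two methyl groups. A methylene links that quaternary carbon to the oxygen of the ester group. The product holds a three-membered ring. Two bonds must form: C6-C4 and C6-C8. C4-C8 is drawn triple on the left and double on the right. Both chlorine atoms stay on C6. That much anyone can read off the drawing.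

Now the forecast, before I touch a single result. The forecaster pictured C6 as an electrophilic carbon that would slide in sideways. The forecaster reasoned that the two new bonds would then form to different extents. The forecaster argued that charge would gather on the substituted carbon C8 since that carbon should hold it better. The forecaster concluded that C6 should stand closer to C4 than to C8 at the saddle point. The forecaster thought a triple bond would be less reactive than a double bond toward this carbene. The forecaster reasoned that the electronic barrier would be joined by the cost of bringing two molecules together, and that the free energy barrier would contain both. The forecaster inferred that the forming bonds would still be long at the saddle point, and that the alkyne would be little changed. The transition state should therefore lie early on the path.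

That is the forecast. I turn to the calculation now, and I fix my terms before any energy appears. Energies are given in free energy (low modes after Grimme, 1 M) at PBE0-D3(BJ)/def2-TZVP//B3LYP-D3(BJ)/def2-SVP in the gas phase, unless something else is named, and a barrier is counted from the separated molecules.

I start with the two ends of the step. Between them lies a reaction energy of -61.2 kcal/mol in free energy (low modes after Grimme, 1 M) between the separate, relaxed molecules of the two sides at PBE0-D3(BJ)/def2-TZVP//B3LYP-D3(BJ)/def2-SVP in the gas phase.

How high is the pass between those ends? Keeping the structures of the saddle point and of the minima on both sides as B3LYP-D3(BJ)/def2-SVP gave them, the barrier in free energy (low modes after Grimme, 1 M) above the separated molecules in the gas phase is 8.7 kcal/mol at B3LYP-D3(BJ)/def2-SVP, 13.4 kcal/mol at ωB97M-V/def2-TZVP, 12.4 kcal/mol at ωB97X-D/def2-SVP, 14.7 kcal/mol at ωB97X-D/def2-TZVP and 9.8 kcal/mol at PBE0-D3(BJ)/def2-TZVP. The blind forecast of 16.0 kcal/mol for the barrier in free energy (low modes after Grimme, 1 M) above the separated molecules at PBE0-D3(BJ)/def2-TZVP//B3LYP-D3(BJ)/def2-SVP in the gas phase came out 6.2 kcal/mol too high.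

Next I look at the saddle point itself. It has a single imaginary frequency of 198i cm-1. Which alkyne carbon is C6 nearer to? I take one side at a time and settle each before moving on.

On the terminal side I find C6-C4 at 2.59 Å at the transition state. The forecast of 2.25 Å for C6-C4 came out 0.34 Å too short.

On the substituted side I find C6-C8 at 2.20 Å. The forecast of 2.55 Å for C6-C8 came out 0.35 Å too long.

The motion across the pass comes next. Of the stretching of the two forming bonds in the imaginary mode, C6-C8 makes up 76%.

I want the finished ring for comparison, so I go to the other end of the path. There I read C6-C4 at 1.45 Å at the product end of the path and C6-C8 at 1.45 Å.

What did the partners pay to reach the saddle geometry? The electronic distortion energy of partner B at B3LYP-D3(BJ)/def2-SVP in the gas phase, 3.0 kcal/mol, is larger than that of partner A, 0.4 kcal/mol. Set against that distortion stands an electronic interaction energy of -5.8 kcal/mol between the two distorted partners at the transition state at B3LYP-D3(BJ)/def2-SVP in the gas phase.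

I need one more definition now: the bond orders are of Wiberg's kind, in the IAO basis and the charges are IAO charges, at B3LYP-D3(BJ)/def2-SVP. With that settled, I can ask how far the bonds have come. The two new contacts have a C6-C4 bond order of 0.25 at the transition state and a C6-C8 bond order of 0.26. The three bonds present from the start show a C4-C8 bond order of 2.59, a Cl2-C6 bond order of 1.20 and a C6-Cl3 bond order of 1.19.

I set the new contacts against the product. C6-C4 has covered 22% of the way to its product bond order at the transition state, and C6-C8 has covered 24% of the way to its product bond order. C6-C8 and C6-C4 are about equally far along at the transition state.

I step back to the whole path. Along the path the bonds change in one stage. One figure remains for the pair. The two forming bonds have made 23% of their change in bond order on average at the transition state.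

That brings me to the position of the saddle point. The blind forecast that the transition state would be early holds: the saddle point is early. For steps of this kind the more reliable ωB97M-V/def2-TZVP puts the reaction energy about 9 kcal/mol higher than PBE0-D3(BJ)/def2-TZVP does, which would make it about -52 kcal/mol in free energy for this step.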